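In `COC(=O)[c:2]1oc(=O)[cH:1][cH:8][cH:9]1.CO[C:6]#[CH:4]>>COC(=O)[C@@:2]12OC(=O)[C@@H:1]([CH:8]=[CH:9]1)[C:6](OC)=[CH:4]2`, C2 of the pyrone ring bears the ester group and the ring oxygen, C1 stands next to the lactone carbonyl, C6 of the alkyne bears the methoxy group, and C4 is its terminal carbon. The step drawn here, read from left to right, is a Diels-Alder reaction of a 2-pyrone with an alkyne. Two bonds form in the same step, C1-C6 and C2-C4; C8-C9 rises to a double bond, C4-C6 drops from a triple to a double bond, and C1-C8 and C9-C2 drop to a single bond.

How high should the barrier be? The forecaster pictured an electron-poor diene meeting an electron-rich alkyne. The forecaster reasoned that an alkyne is a weaker dienophile than an alkene because its in-plane distortion costs more. It reasoned that the pyrone must give up some delocalization on the way to the transition state. The forecaster thought that the strong donor-acceptor match would lower the barrier considerably relative to an unactivated pair. For the overall step, the forecaster reasoned that trading two pi bonds for two sigma bonds would be strongly favorable. The forecaster judged that the bridged bicyclic product and the lost conjugation of the pyrone would moderate that gain.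

What follows is electronic energy at ωB97M-V/def2-TZVP on geometries from B3LYP-D3(BJ)/def2-SVP in the gas phase wherever nothing else is named, with each barrier counted from the separated molecules. The calculation arrives at a barrier of 21.3 kcal/mol in electronic energy above the separated molecules at ωB97M-V/def2-TZVP//B3LYP-D3(BJ)/def2-SVP in the gas phase. The blind forecast of 23.0 kcal/mol for the barrier in electronic energy above the separated molecules at ωB97M-V/def2-TZVP//B3LYP-D3(BJ)/def2-SVP in the gas phase came out 1.7 kcal/mol too high, which counts as a hit.

A second starting point is the complex at the reactant end of the path. The same saddle point carries a barrier of 28.9 kcal/mol in electronic energy above the complex of the two partners at ωB97M-V/def2-TZVP//B3LYP-D3(BJ)/def2-SVP in the gas phase. Counted from the complex of the two partners the barrier in electronic energy at B3LYP-D3(BJ)/def2-SVP in the gas phase is 10.5 kcal/mol higher than counted from the separated molecules. Keep basis-set superposition in mind: with a double-zeta basis, partners that sit close use each other's basis functions, so the complex and the saddle point both come out a few kcal/mol too low relative to the separated molecules.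

The next question is what the same structures give at other levels. Here, with the saddle point and the minima on both sides kept as optimised at B3LYP-D3(BJ)/def2-SVP, the barrier in electronic energy above the separated molecules in the gas phase comes to 17.8 kcal/mol at B3LYP-D3(BJ)/def2-SVP, 25.8 kcal/mol at B3LYP/6-31G(d), 17.9 kcal/mol at PBE0-D3(BJ)/def2-TZVP, 23.5 kcal/mol at ωB97X-D/6-311+G(d,p) and 21.3 kcal/mol at ωB97M-V/def2-TZVP. Taking the level of the geometries as the reference, in electronic energy in the gas phase, the change from B3LYP-D3(BJ)/def2-SVP to B3LYP/6-31G(d)//B3LYP-D3(BJ)/def2-SVP raises the barrier, counted from the separated molecules, by 8.0 kcal/mol. On the same reference, in electronic energy in the gas phase, the change from B3LYP-D3(BJ)/def2-SVP to ωB97X-D/6-311+G(d,p)//B3LYP-D3(BJ)/def2-SVP raises the barrier, counted from the separated molecules, by 5.7 kcal/mol. In electronic energy in the gas phase, the change from B3LYP-D3(BJ)/def2-SVP to PBE0-D3(BJ)/def2-TZVP//B3LYP-D3(BJ)/def2-SVP moves the barrier, counted from the separated molecules, by 0.1 kcal/mol, which counts as about the same.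

The solvent enters last, through two continuum models for each of two solvents. Going from the gas phase to a conductor-like polarizable continuum model of acetonitrile at B3LYP-D3(BJ)/def2-SVP, in electronic energy, raises the barrier, counted from the separated molecules, by 1.7 kcal/mol. Going from the gas phase to the SMD (solvation model based on density) continuum model of acetonitrile at B3LYP-D3(BJ)/def2-SVP, in electronic energy, raises the barrier, counted from the separated molecules, by 1.2 kcal/mol. Going from the gas phase to a conductor-like polarizable continuum model of toluene at B3LYP-D3(BJ)/def2-SVP, in electronic energy, moves the barrier, counted from the separated molecules, by 0.9 kcal/mol, which counts as about the same. Going from the gas phase to the SMD (solvation model based on density) continuum model of toluene at B3LYP-D3(BJ)/def2-SVP, in electronic energy, moves the barrier, counted from the separated molecules, by 0.5 kcal/mol, which counts as about the same.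

The path leads to the bridged product `COC(=O)[C@]12C=C[C@H](C(=O)O1)C(OC)=C2`. The path closes with a -40.9 kcal/mol reaction energy in electronic energy between the minima at the two ends of the path at ωB97M-V/def2-TZVP//B3LYP-D3(BJ)/def2-SVP in the gas phase. The geometry level has a -34.0 kcal/mol reaction energy in electronic energy between the minima at the two ends of the path at B3LYP-D3(BJ)/def2-SVP in the gas phase. The step carries a -48.4 kcal/mol reaction energy in electronic energy between the separate, relaxed molecules of the two sides at ωB97M-V/def2-TZVP//B3LYP-D3(BJ)/def2-SVP in the gas phase. The blind forecast of -26.0 kcal/mol for the reaction energy in electronic energy between the separate, relaxed molecules of the two sides at ωB97M-V/def2-TZVP//B3LYP-D3(BJ)/def2-SVP in the gas phase came out 22.4 kcal/mol too high.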